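The question: for the step `C/[CH:2]=[CH:1]/[CH:6]=[CH:3]/Cl.Brc1ccc(C[CH:4]=[O:5])cc1>>C[C@@H:2]1[CH:1]=[CH:6][C@H:3](Cl)[C@@H:4](Cc2ccc(Br)cc2)[O:5]1`, how high is the barrier on the exo path, how long are the two forming bonds at the transition state, and where along the path does that transition state stand?

The forecaster thought on seeing the structures that a neutral aldehyde would be a weak dienophile. As drawn, from left to right, this step is a hetero-Diels-Alder reaction of a diene with a heterodienophile. Partner A is `C/[CH:2]=[CH:1]/[CH:6]=[CH:3]/Cl`, which bears C1, C2, C3 and C6, and partner B is `[O:5]=[CH:4]Cc1ccc(Br)cc1`, which bears C4 and O5. C3 bears the chlorine and C2 the methyl group, at the two ends of the four-carbon chain. C4 is the carbonyl carbon, and it bears the benzyl group with the bromine on its ring. C3-C4 and C2-O5 are the two new bonds, so a ring of six atoms closes through C2, C1, C6, C3, C4 and O5. As drawn, C1-C2, C3-C6 and C4-O5 drop to single bonds and C6-C1 rises to a double bond.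

The forecaster reasoned that the chlorine on C3 would weaken the donor ability of the diene and that the methyl group on C2 would donate only mildly. It reasoned that the electronics would be unfavourable for a fast concerted process with no Lewis acid or strongly withdrawing group on the carbonyl. The forecaster expected the cost of bringing two molecules together to add to the free-energy barrier on top of that. On the geometry, the transition state was expected to be asynchronous. The forecaster reasoned that the chlorine-bearing C3 would pair with the electrophilic carbonyl carbon C4 and that the polarity of the carbonyl would carry the carbon-carbon bond further along than the carbon-oxygen bond. It expected C3-C4 to be the shorter distance at the transition state and C2-O5 the longer one. The forecaster judged that the transition state would stand roughly midway along the path, a central one.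

Turning to the calculation, energies are given in free energy (low modes after Grimme, 1 atm) at ωB97M-V/def2-TZVP//B3LYP-D3(BJ)/def2-SVP in the gas phase and a barrier is counted from the separated molecules, unless something else is named. The frontier orbitals come before any geometry: the gap from the HOMO of partner A to the LUMO of partner B at B3LYP-D3(BJ)/def2-SVP, 5.2 eV, is smaller than the gap from the HOMO of partner B to the LUMO of partner A at B3LYP-D3(BJ)/def2-SVP, 5.6 eV.

The exo transition state has a single imaginary frequency of 519i cm-1, and the path has a single stage. The reacting atoms form a ring of six atoms there. On the carbon-carbon side, the optimised structure has a C3-C4 distance of 2.06 Å at the transition state. The forecast of 2.05 Å for C3-C4 was 0.01 Å too short, which counts as a hit. The carbon-oxygen side of the same structure has a C2-O5 distance of 2.02 Å. The forecast of 2.35 Å for C2-O5 was 0.33 Å too long. For comparison with these stretched contacts, the finished ring has a C3-C4 distance of 1.53 Å at the product end of the path and a C2-O5 distance of 1.42 Å.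

How far have the bonds come at the saddle point? By bond order is meant the Wiberg bond order in the IAO basis, by charge the IAO charge, at B3LYP-D3(BJ)/def2-SVP. The new bonds carry a C3-C4 bond order of 0.46 at the transition state and a C2-O5 bond order of 0.34. Inside the diene chain the calculation has a C6-C1 bond order of 1.45, a C3-C6 bond order of 1.37 and a C1-C2 bond order of 1.40, and the carbonyl stands at a C4-O5 bond order of 1.43. The atoms at the carbon-oxygen contact carry charges as well: the calculation has -0.09 e on C2 at the reactant end of the path and 0.05 e on C2 at the transition state, then -0.38 e on O5 at the reactant end of the path and -0.46 e on O5 at the transition state. In terms of progress, C3-C4 stands at 47% of its change in bond order, and C2-O5 stands at 36% of its change in bond order. The two forming bonds have made 42% of their change in bond order on average. The blind forecast that the transition state would be central holds: the transition state is central.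

Now the energies. Between the two ends of the step the calculation has a reaction energy of -9.6 kcal/mol in free energy (low modes after Grimme, 1 atm) between the separate, relaxed molecules of the two sides at ωB97M-V/def2-TZVP//B3LYP-D3(BJ)/def2-SVP in the gas phase. What does it cost to bend the two molecules into the saddle-point geometry? The electronic distortion energy of partner B at B3LYP-D3(BJ)/def2-SVP in the gas phase, 14.0 kcal/mol, is smaller than that of partner A, 27.4 kcal/mol. The 27.4 kcal/mol of electronic energy to distort partner A, the 14.0 kcal/mol of electronic energy to distort partner B and the electronic interaction energy of -27.8 kcal/mol between them add up to the barrier of 13.6 kcal/mol in electronic energy above the separated molecules at B3LYP-D3(BJ)/def2-SVP in the gas phase. Once free energy is counted, the step has a barrier that comes to 37.2 kcal/mol in free energy (low modes after Grimme, 1 atm) above the separated molecules at ωB97M-V/def2-TZVP//B3LYP-D3(BJ)/def2-SVP in the gas phase. The blind forecast of 34.0 kcal/mol for the barrier in free energy (low modes after Grimme, 1 atm) above the separated molecules at ωB97M-V/def2-TZVP//B3LYP-D3(BJ)/def2-SVP in the gas phase was 3.2 kcal/mol too low.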